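`N=[C:3]=[O:5].O=[CH:2][NH2:9]`

Four atoms make up the ring in which everything happens at the saddle point: C3 and O5 of `N=[C:3]=[O:5]`, C2 and N9 of `O=[CH:2][NH2:9]`. Read round that ring, the amino nitrogen N9 leaves its formyl carbon and goes over to the central carbon of the other molecule, while the oxygen O5 takes its place on the formyl carbon. In bond terms, C3-N9 forms, C2-O5 forms, and N9-C2 breaks. C3-O5, drawn double in the starting material, drops to a single bond in `[H]/N=[C:3](/[O:5][CH:2]=O)[NH2:9]`. The whole step is `N=[C:3]=[O:5].O=[CH:2][NH2:9]>>[H]/N=[C:3](/[O:5][CH:2]=O)[NH2:9]`.

For anyone who wants to use a number from such a calculation, two questions are open. How high is the climb to this four-membered arrangement? And how much does the answer move when the same structures are handed to another method? The saddle point and the minima on both sides of it were optimised at B3LYP-D3(BJ)/def2-SVP, and the other methods only re-evaluate the energy on those structures.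

A word on bookkeeping comes ahead of the energies: barriers are counted from the separated molecules; unless something else is named they are given in electronic energy, in the gas phase, at B3LYP-D3(BJ)/def2-SVP. For the geometry's own method the calculation gives a barrier of 43.7 kcal/mol in electronic energy above the separated molecules at B3LYP-D3(BJ)/def2-SVP in the gas phase. Next in line is the same functional with its correction term left off, for which the calculation gives a barrier of 47.2 kcal/mol in electronic energy above the separated molecules at B3LYP/def2-SVP//B3LYP-D3(BJ)/def2-SVP in the gas phase. The remaining method pairs a different functional with another basis set, and here the calculation gives a barrier of 44.0 kcal/mol in electronic energy above the separated molecules at ωB97M-V/def2-TZVP//B3LYP-D3(BJ)/def2-SVP in the gas phase.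

Now the shifts against the starting method, in the same order. According to the calculation, going from B3LYP-D3(BJ)/def2-SVP to B3LYP/def2-SVP//B3LYP-D3(BJ)/def2-SVP, in electronic energy in the gas phase, raises the barrier, counted from the separated molecules, by 3.5 kcal/mol. For the other method, going from B3LYP-D3(BJ)/def2-SVP to ωB97M-V/def2-TZVP//B3LYP-D3(BJ)/def2-SVP, in electronic energy in the gas phase, moves the barrier, counted from the separated molecules, by 0.3 kcal/mol, which counts as about the same.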